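`CC(=O)[N-:1]/[N+:9](C)=[N:7]/C.C[C:2]#[C:3]CC#N`

Two bonds have to be made in this step, N7-C2 and N1-C3, and the drawing shows no bond that breaks outright. The reaction as drawn is `CC(=O)[N-:1]/[N+:9](C)=[N:7]/C.C[C:2]#[C:3]CC#N>>CC(=O)[N:1]1[N:9](C)[N:7](C)[C:2](C)=[C:3]1CC#N`. In `CC(=O)[N-:1]/[N+:9](C)=[N:7]/C` a chain of three nitrogens runs N1, N9, N7. N1 carries the acetyl group and the formal negative charge, N9 carries a methyl group and the formal positive charge, and N7 carries a methyl group and is joined to N9 by a double bond. In `C[C:2]#[C:3]CC#N` the triple bond lies between C2 and C3. C2 carries a methyl group, and C3 carries a methylene group that bears the cyano group.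

The two ends of the nitrogen chain meet the two alkyne carbons: N7 goes to C2, and N1 goes to C3. In the product `CC(=O)[N:1]1[N:9](C)[N:7](C)[C:2](C)=[C:3]1CC#N` the three nitrogens and the two carbons make a ring of five atoms. N7-N9 drops to a single bond, and C2-C3, drawn as a triple bond in the alkyne, is drawn as a double bond in the ring. The formal charges on N1 and N9 are gone in the product.

As drawn, from left to right, this step is a 1,3-dipolar cycloaddition of an azimine to an alkyne.

The drawing leaves the energies open, and it leaves open where on the path the saddle point stands. For the energies and geometries in this account, the level is B3LYP-D3(BJ)/def2-SVP in the gas phase and the energies are given in electronic energy, unless something else is named; a barrier is counted from the complex of the two partners. The bond orders are of Wiberg's kind, in the IAO basis. The path runs in one stage.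

At what distances do N7 and C2, and N1 and C3, stand on the climb? At 25% of the stretch of the path in which the bonds change the electronic energy at B3LYP-D3(BJ)/def2-SVP in the gas phase is 15.3 kcal/mol above the complex of the two partners, with N7-C2 at 2.34 Å (bond order 0.19), N1-C3 at 2.30 Å (0.17).

How high is the barrier? The climb comes out as a 17.0 kcal/mol barrier in electronic energy above the complex of the two partners at B3LYP-D3(BJ)/def2-SVP in the gas phase, and beside it stands a 19.6 kcal/mol barrier in electronic energy above the complex of the two partners at ωB97M-V/def2-TZVP//B3LYP-D3(BJ)/def2-SVP in the gas phase.

Where on the path does the transition state lie? The transition state lies at 39% of the stretch of the path in which the bonds change.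

What do N7-C2 and N1-C3 look like at that saddle point? At 39% of the stretch of the path in which the bonds change the electronic energy at B3LYP-D3(BJ)/def2-SVP in the gas phase is 17.0 kcal/mol above the complex of the two partners, with N7-C2 at 2.19 Å (bond order 0.32), N1-C3 at 2.14 Å (0.30).

How far have the bond changes come there? Judged by how far the bond changes have come at the transition state, 30% on average (under 40% early, over 60% late), the transition state is early; the per cent of the stretch says where it lies on the way, which is another measure.

The same two bonds, N7-C2 and N1-C3, are the ones to read once more. At 100% of the stretch of the path in which the bonds change the electronic energy at B3LYP-D3(BJ)/def2-SVP in the gas phase is 33.9 kcal/mol below the complex of the two partners, with N7-C2 at 1.48 Å (bond order 1.04), N1-C3 at 1.50 Å (0.93).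

At 100% of that stretch the path is not yet at its end: the energy there lies 15.1 kcal/mol above the minimum at the product end of the path. The step has a -49.0 kcal/mol reaction energy in electronic energy between the minima at the two ends of the path at B3LYP-D3(BJ)/def2-SVP in the gas phase.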